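At the reactant end of the path every bond is still as drawn, and there are two molecules to look at. One is `[BH3-:1][NH3+:4]`, the other is `COC(OC)/[CH:9]=[N:5]/C`. The whole change, as drawn, is `[BH3-:1][NH3+:4].COC(OC)/[CH:9]=[N:5]/C>>[BH2:1][NH2:4].COC(OC)[CH2:9][NH:5]C`. The step drawn here, read from left to right, is a transfer of two hydrogens from an amine borane to an imine.

Start with the amine borane. B1 holds three hydrogens and is bonded to N4, which holds three hydrogens of its own, and nothing else sits on either atom. As drawn, B1 carries a formal negative charge and N4 a formal positive one. Of those six hydrogens, two matter here: H1 on boron and H4 on nitrogen. These are the two that move.

Now the imine. C9 and N5 share the double bond. N5 carries a methyl group and no hydrogen. C9 carries one hydrogen and is bonded to an acetal carbon, which holds two methoxy groups and one hydrogen of its own. So the reacting carbon has the acetal group right next to it, and the reacting nitrogen has the methyl group on it.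

Follow the two hydrogens across. H1 passes from boron to carbon: B1-H1 breaks and H1-C9 forms. H4 passes from one nitrogen to the other: H4-N4 breaks and H4-N5 forms. So two bonds form and two break, all in the same step, and no intermediate is drawn between the two ends. The double bond C9-N5 drops to a single bond.

What comes out is again two molecules. In `[BH2:1][NH2:4]`, B1 and N4 remain joined, each with two hydrogens, and the formal charges of the drawing are gone. The other product, `C[NH:5][CH2:9]C(OC)OC`, is the amine: N5 now holds the former H4, the methyl group and C9, while C9 holds the former H1, its original hydrogen and the acetal carbon. The methyl group and both methoxy groups come through with their bonds untouched.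

How far a bond has come means the share that it has made of its change in Wiberg bond order between the path's two ends; energies are electronic, at B3LYP-D3(BJ)/def2-SVP, in the gas phase, counted from the complex of the two partners. The barrier comes to 19.4 kcal/mol, the reaction energy to -23.6 kcal/mol. At the saddle point H4-N5 measures 1.36 Å (bond order 0.39), H1-C9 measures 1.52 Å (bond order 0.34), H4-N4 measures 1.23 Å (bond order 0.51) and B1-H1 measures 1.36 Å (bond order 0.58). 38%: so far, on the mean, the four forming and breaking bonds have come at the saddle point; over 36 steps of the class, computed alike, the median is 38%, and the middle eight tenths run from 36% to 41%: this step lies inside that span. Of these steps the half with a reaction energy of -19.1 kcal/mol or under has its saddle points at a median of 38%, the other half at 38%: in this class the two halves do not part clearly; this step is of the more downhill half. Three classes computed alike, in the order of their median reaction energies, each with that median and with the median of how far the bonds have come at its saddle points: a 1,3-dipolar cycloaddition of a sulfine (a thiocarbonyl oxide) to an alkyne, 405 steps: -57.5 kcal/mol, 30%; this step's class, 36 steps: -19.1 kcal/mol, 38%; a [2+2] cycloreversion of a beta-lactam to an alkene and an isocyanate, 34 steps: +13.8 kcal/mol, 66%. At the more reliable ωB97M-V/def2-TZVP the median reaction energy for the 1,3-dipolar cycloaddition of a sulfine to an alkyne would be about -50 kcal/mol in place of -57.5 kcal/mol.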